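I start with what the forecaster could see. It had the two drawn molecules, the product, the bonds that change, the method and the medium. It had no energy, no length, no bond order.

Let me lay the structures out for myself. Partner A is `[CH2:3]=[CH:1]/[CH:5]=[CH:8]/SC`, which bears C1, C3, C5 and C8, and partner B is `[CH2:2]=[CH:9]C=O`, which bears C2 and C9. The methylthio group stands on C8. The aldehyde group stands on C9. The whole step is `CS/[CH:8]=[CH:5]/[CH:1]=[CH2:3].O=C[CH:9]=[CH2:2]>>CS[C@H:8]1[CH:5]=[CH:1][CH2:3][C@H:9](C=O)[CH2:2]1`. Two new bonds are needed. C3-C9 forms. C8-C2 forms. The product is a six-membered carbocycle that keeps one double bond.

Now the forecaster's reasoning. The forecaster reasoned that the methylthio group acts as a donor and would make the remote end C3 the most nucleophilic carbon of its chain. It reasoned that the aldehyde group acts as an acceptor and would make C2 the most electrophilic carbon of the other molecule. The best pairing should then join C3 to C2. The forecaster thought the pairing asked about mismatched, so that the polar help to the transition state would be weakened. The barrier was therefore expected to be moderate.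

On the lengths, the forecaster argued that C2 should still engage soonest, so that C8-C2 would be the shorter of the two new bonds. C3-C9 was expected to trail. The forecaster judged that the difference between the two should stay small, because the donor on C8 could also steady the chain if C3 were to bond first. Both distances were expected to be long. The forecaster concluded that the ring would still be open at the saddle point and that the transition state would be early.

Now I go to the optimised geometry, one bond at a time. I take the bond at the aldehyde-bearing carbon. The saddle point has C3-C9 at 2.39 Å at the transition state. For this distance, the forecast of 2.32 Å for C3-C9 is 0.07 Å shorter than the calculated value and counts as a hit. I move on to the bond at the sulfur-bearing carbon. Here I find C8-C2 at 2.08 Å. The forecast of 2.20 Å for C8-C2 is 0.12 Å longer than the calculated value and counts as a hit. The difference between the two lengths, though, is larger than the forecaster expected.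

How far along are these bonds? I need a definition: by bond order is meant the Wiberg bond order in the IAO basis, by charge the IAO charge, at B3LYP-D3(BJ)/def2-SVP. With that settled, C3-C9 stands at 30% of its change in bond order at the transition state. Next to it, C8-C2 stands at 45% of its change in bond order. And on average the two forming bonds stand at 37% of their change in bond order. As to where the saddle point sits, the blind forecast that the transition state would be early holds: the transition state is early.

Does charge move between the two molecules? The analysis says that partner A has given up 0.12 e of charge at the transition state.

Only the height is left. I fix the convention: barriers are counted from the separated molecules; unless something else is named they are given in electronic energy, in the gas phase, at B3LYP-D3(BJ)/def2-TZVP//B3LYP-D3(BJ)/def2-SVP. The calculation gives a barrier of 15.3 kcal/mol in electronic energy above the separated molecules at B3LYP-D3(BJ)/def2-TZVP//B3LYP-D3(BJ)/def2-SVP in the gas phase. Against that number, the blind forecast of 16.5 kcal/mol for the barrier in electronic energy above the separated molecules at B3LYP-D3(BJ)/def2-TZVP//B3LYP-D3(BJ)/def2-SVP in the gas phase lies 1.2 kcal/mol over the calculated value and counts as a hit.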